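In `Fc1ccc([C:7]#[N+:4][CH2-:6])cc1.CC(=O)[C:8]#[CH:1]>>CC(=O)[C:8]1=[CH:1][CH2:6][N:4]=[C:7]1c1ccc(F)cc1`, a para-fluorophenyl group sits on C7 of one molecule and an acetyl group on C8 of the other. The step drawn here, read from left to right, is a 1,3-dipolar cycloaddition of a nitrile ylide to an alkyne.

The ylide is built on a chain of three atoms, C7, N4 and C6. C7 is triply bonded to N4, which bears a formal positive charge, and N4 is singly bonded to C6, a methylene end with a formal negative charge. The alkyne is a ketone of four carbons, whose triple bond runs between C8 and C1, and C1 is the end of the chain, bearing one hydrogen. The right-hand side holds a single neutral molecule, a five-membered ring of four carbons and one nitrogen. Two new bonds stand in it. C7-C8 forms between the carbon bearing the aryl ring and the carbon bearing the acetyl group, and C6-C1 forms between the methylene end and the alkyne carbon bearing hydrogen. C8-C1, a triple bond in the alkyne, is a double bond in the product. No bond drawn on the left is gone outright: the triple bond at N4 appears on the right as a double bond to C7, and the formal charges on N4 and C6 are gone. In the ring, C6 has four single bonds, two of them to hydrogen, and each of the other four ring atoms carries one double bond.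

By reaction energy is meant the difference between the separate, relaxed molecules of the two sides; the energies are electronic, in the gas phase; one set of geometries, optimised at B3LYP-D3(BJ)/def2-SVP, serves both levels. This step's reaction energy reads -92.2 kcal/mol at M06-2X/def2-TZVP and -96.6 kcal/mol at ωB97M-V/def2-TZVP; that is a shift of -4.4 kcal/mol. Among the 296 steps counted for this class, the median shift is -4.8 kcal/mol, with eight of ten between -5.7 kcal/mol and -4.2 kcal/mol; among those counted, this step lies inside that span. On a further step of the class, the estimate of the reaction energy at ωB97M-V/def2-TZVP is the value at M06-2X/def2-TZVP less 4.8 kcal/mol, give or take 0.9 kcal/mol, that span's farthest reach from its median; that margin is on the change of level alone. Worked on this step, -92.2 kcal/mol less 4.8 kcal/mol makes -97.0 kcal/mol; at ωB97M-V/def2-TZVP the calculation gives -96.6 kcal/mol, 0.4 kcal/mol away, inside the margin.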